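Problem. The aldehyde `CCC(C)(C)CC=O` splits into two molecules by the step `C[CH2:9][C:6](C)(C)[CH2:2][CH:7]=O>>C[C:6](C)=[CH2:2].C[CH2:9][CH:7]=O`. How high is the barrier of this step, and is the transition state early, central or late? Barriers are counted from the reactant as the data set optimised it on its own; unless something else is named they are given in electronic energy, in the gas phase, at B3LYP-D3/TZVP. The saddle point and the energies, at B3LYP-D3/TZVP, come from the RGD1 data set, which assigned the saddle point to this reaction with a trained classifier and reports no path followed from it at a DFT level; ours, on the data set's geometries, are the bond orders and charges, at B3LYP-D3(BJ)/def2-SVP.

Solution. The drawn structures fix the bookkeeping. In the reactant the quaternary carbon C6 carries two methyl groups, the ethyl group through C9, and the methylene carbon C2, which in turn carries the aldehyde carbon C7. In the products C9 sits on C7, giving `C[CH2:9][CH:7]=O`, and C6 and C2 belong to the alkene `[CH2:2]=[C:6](C)C`. So C9-C7 forms, C6-C9 breaks, C2-C7 breaks, and C6-C2 rises to a double bond. The four reacting atoms C9, C6, C2 and C7 make up a ring of four atoms at the transition state.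

Two questions remain: what such a ring costs, and how the change is shared among its bonds. The forecaster reasoned that a migrating carbon bound partly to two centres at once would find poor overlap in a four-atom array. It thought that two strong single bonds between carbons would be substantially broken there, and that one weak new bond and a partly made alkene could give back only part of the cost. The forecaster judged that the quaternary centre and the aldehyde carbon would help only slightly, so a barrier above those of common pericyclic steps was expected. On the geometry, both breaking bonds were expected to be stretched well past normal single-bond lengths. The forecaster argued that the quaternary centre should release its substituent most readily, so that the bond from C6 to C9 should be the longer of the two.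

For the height of the step the calculation gives a barrier in electronic energy at B3LYP-D3/TZVP in the gas phase (above the reactant as the data set optimised it on its own) that comes to 81.1 kcal/mol. On this height: the blind forecast of 75.0 kcal/mol for the barrier in electronic energy at B3LYP-D3/TZVP in the gas phase (above the reactant as the data set optimised it on its own) was 6.1 kcal/mol too low. For the balance of the two sides the calculation gives a 17.2 kcal/mol reaction energy in electronic energy at B3LYP-D3/TZVP in the gas phase (between the molecules of the two sides, each as the data set optimised it on its own). The back reaction, in which the alkene and the aldehyde combine, has a reverse barrier in electronic energy at B3LYP-D3/TZVP in the gas phase (above the separate products, each as the data set optimised it on its own) that comes to 64.0 kcal/mol.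

Next comes the geometry of the ring. The calculated saddle point has C9-C7 at 2.03 Å and C6-C9 at 2.58 Å and C2-C7 at 1.60 Å at the transition state. On the bond at the quaternary centre: the forecast of 2.28 Å for C6-C9 was 0.30 Å too short. On the bond at the aldehyde carbon: the forecast of 2.20 Å for C2-C7 was 0.60 Å too long.

The lengths alone do not say what share of its change each bond has made; bond orders do. Here by bond order is meant the Wiberg bond order in the IAO basis, by charge the IAO charge, at B3LYP-D3(BJ)/def2-SVP on the data set's geometries. The calculation finds that C6-C9 has made 76% of its change in bond order at the transition state, that C9-C7 has made 50% of its change in bond order, and that C2-C7 has made 18% of its change in bond order. The alkene bond is represented by C6-C2 with a bond order of 1.11. The charges in the ring are -0.33 e on C9 and 0.18 e on C6. For the position of the saddle point the shares are averaged: on average the three forming and breaking bonds stand at 48% of their change in bond order, and the saddle point is central.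

In short: a barrier of 81.1 kcal/mol in electronic energy at B3LYP-D3/TZVP in the gas phase (above the reactant as the data set optimised it on its own); a central transition state.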